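Let us start with what the forecaster had on the board: the two structures, the bonds that change, the level, the medium and the question. It had none of the numbers of the calculation. We put up the same drawing, `C[N+:8](=[CH2:3])[CH2-:1].COC(C[C:6]#[CH:7])OC>>COC(C[C:6]1=[CH:7][CH2:3][N:8](C)[CH2:1]1)OC`.

As drawn, from left to right, this step is a 1,3-dipolar cycloaddition of an azomethine ylide to an alkyne.

We name the molecules too: partner A is `[CH2:3]=[N+:8]([CH2-:1])C`, which bears C1, C3 and N8, and partner B is `[CH:7]#[C:6]CC(OC)OC`, which bears C6 and C7. Now we read the drawing slowly. C1 and C3 are the two methylene ends, each bonded to N8, and N8 also carries a methyl group. C7 is the terminal alkyne carbon with its hydrogen. C6 carries a methylene group, and that leads on to a carbon with two methoxy groups. Two bonds form, C3-C7 and C1-C6. The C3-N8 double bond drops to a single bond, and C7-C6 is drawn triple on the left and double on the right. The drawn product has a five-membered ring made of C6, C7, C3, N8 and C1.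

What did the forecaster make of this? It reasoned that the occupied frontier orbital of the ylide would lie high. It expected the main interaction to be donation from the ylide into the empty orbital of the alkyne. The forecaster judged the alkyne unactivated, and it expected that interaction to be weaker than in an activated case. The forecaster reasoned that a very reactive ylide would still keep the barrier in check, and from that balance it guessed a figure for the barrier.

For the geometry, the forecaster thought that two unsubstituted methylene ends would make the new bonds electronically alike. It reasoned that C7 would be the slightly more electrophilic site, so C3-C7 should be a little shorter than C1-C6 at the transition state. It expected the unactivated alkyne to push both distances toward a somewhat more compact transition state. The forecaster reasoned that the step would be strongly exothermic, with two new sigma bonds gained for two pi bonds lost, so the transition state should be early and should resemble the separated reactants.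

Now we turn to the calculation, and to the saddle point itself. It is a genuine one, with a single imaginary frequency of 287i cm-1. The optimised structure has a C3-C7 distance of 2.47 Å at the transition state, and the forecast of 2.22 Å for C3-C7 was 0.25 Å too short. Its partner bond comes out with a C1-C6 distance of 2.57 Å. The forecast of 2.30 Å for C1-C6 was 0.27 Å too short. Side by side on the board, C1-C6 at the transition state, 2.57 Å, is longer than C3-C7, 2.47 Å. For scale, we write beside them a C3-C7 distance of 1.50 Å at the product end of the path and a C1-C6 distance of 1.51 Å. Back in the imaginary mode, C3-C7 makes up 54% of the stretching of the two forming bonds in the imaginary mode, and C1-C6 makes up 46% of the stretching of the two forming bonds in the imaginary mode.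

Next we want a measure of bonding as well as distance. By bond order is meant the Wiberg bond order in the IAO basis, by charge the IAO charge, at B3LYP-D3(BJ)/def2-SVP. The new bonds carry a C3-C7 bond order of 0.21 at the transition state and a C1-C6 bond order of 0.19. In the old framework we read a C3-N8 bond order of 1.36, an N8-C1 bond order of 1.34 and a C7-C6 bond order of 2.65. Along the path the bonds change in one stage. Expressed as progress, on average the two forming bonds stand at 19% of their change in bond order at the transition state, and C3-C7 and C1-C6 are about equally far along at the transition state. Where on the path does that place the saddle point? The blind forecast that the transition state would be early holds: the saddle point is early.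

Two more entries go on the board before any energy. At the frontier orbitals, the gap from the HOMO of partner B to the LUMO of partner A at B3LYP-D3(BJ)/def2-SVP, 7.2 eV, is larger than the gap from the HOMO of partner A to the LUMO of partner B at B3LYP-D3(BJ)/def2-SVP, 5.3 eV. Between the partners, partner A has given up 0.12 e of charge at the transition state, and partner B has taken up 0.12 e of charge at the transition state.

Now for the heights. Unless the sentence names something else, read every energy as electronic energy at ωB97X-D/def2-TZVP on geometries from B3LYP-D3(BJ)/def2-SVP in the gas phase and every barrier as measured from the separated molecules. We begin with the cost of bending each molecule into shape. The electronic distortion energy of partner B at B3LYP-D3(BJ)/def2-SVP in the gas phase, 6.8 kcal/mol, is larger than that of partner A, 4.3 kcal/mol. Against that cost we write an electronic interaction energy of -15.3 kcal/mol between the two distorted partners at the transition state at B3LYP-D3(BJ)/def2-SVP in the gas phase. For the whole step the calculation has a reaction energy that comes to -87.1 kcal/mol between the separate, relaxed molecules of the two sides, in electronic energy at ωB97X-D/def2-TZVP//B3LYP-D3(BJ)/def2-SVP in the gas phase. The climb to the saddle point comes in two versions, and the one from the complex is a 6.1 kcal/mol barrier above the complex of the two partners, in electronic energy at ωB97X-D/def2-TZVP//B3LYP-D3(BJ)/def2-SVP in the gas phase. The remaining version on our board is a 0.6 kcal/mol barrier above the separated molecules, in electronic energy at ωB97X-D/def2-TZVP//B3LYP-D3(BJ)/def2-SVP in the gas phase. The blind forecast of 11.0 kcal/mol for the barrier in electronic energy above the separated molecules at ωB97X-D/def2-TZVP//B3LYP-D3(BJ)/def2-SVP in the gas phase was 10.4 kcal/mol too high.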